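`C[C:2]1=[CH:9][CH2:8][C:11](c2cccc(C#N)c2)=[CH:1][CH2:5]1`

Each of the five reactants carries a methyl group on C2 and an aryl group on C11 of a six-membered ring, with double bonds drawn between C2 and C9 and between C11 and C1. The two ring carbons that lose hydrogen, C5 and C8, lie opposite each other. C5 bears H5 and has the methyl-bearing C2 as a neighbour. C8 bears H8 and has the aryl-bearing C11 as a neighbour. The labelled reaction of the 3-cyanophenyl member, `C[C:2]1=[CH:9][CH2:8][C:11](c2cccc(C#N)c2)=[CH:1][CH2:5]1>>C[c:2]1[cH:9][cH:8][c:11](-c2cccc(C#N)c2)[cH:1][cH:5]1.[H][H]`, stands for all five: H8-H5 forms, H8-C8 breaks and C5-H5 breaks. The two hydrogen atoms leave as `[H][H]`, and the ring ends as the benzene ring of `Cc1ccc(-c2cccc(C#N)c2)cc1`.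

What varies sits on the aryl group, which holds no atom of the bonds that form or break. The 3-cyanophenyl member `CC1=CCC(c2cccc(C#N)c2)=CC1` and the 4-cyanophenyl member `CC1=CCC(c2ccc(C#N)cc2)=CC1` differ in the place of one cyano group, meta or para to the link between the rings. The pentafluorophenyl member `CC1=CCC(c2c(F)c(F)c(F)c(F)c2F)=CC1` has fluorine on all five open aryl positions, and the 2-chlorophenyl member `CC1=CCC(c2ccccc2Cl)=CC1` has one chlorine beside the link. Both of these have halogen in an ortho position. The 3-fluorophenyl member `CC1=CCC(c2cccc(F)c2)=CC1` has one fluorine meta to the link and hydrogen in both ortho positions, as the two cyano members do.

A forecast from the structures alone could start from this position of the aryl group. The forecaster reasoned that the aryl group on C11 could act only through conjugation with the ring pi system and through its inductive pull. It argued that the aryl group would meet one isolated double bond in the reactant and a nearly complete benzene ring at the transition state. An aryl group able to accept the density of the developing ring should stabilise the transition state more than the reactant and should lower the barrier. The forecaster expected that the 4-cyanophenyl member would have the lowest barrier because its cyano group would be in direct conjugation through the link. The forecaster thought that the pentafluorophenyl ring would be the strongest inductive acceptor but that its ortho fluorines would twist it and reduce its conjugative help; it judged that this member would come second. It reasoned that the meta cyano and meta fluoro groups would work only inductively and that the cyano group would be the stronger, which would place the 3-cyanophenyl member third and the 3-fluorophenyl member fourth. The forecaster expected that the 2-chlorophenyl member would have the highest barrier, since its ortho chlorine would twist the aryl group and its inductive pull would be modest.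

As a convention for what comes next, energies are given in electronic energy at ωB97M-V/def2-TZVP//B3LYP-D3(BJ)/def2-SVP in the gas phase, unless something else is named, and a barrier is counted from the minimum at the reactant end of the path. Now the barriers. The blind forecast that the barriers would rise in the order the 4-cyanophenyl member, the pentafluorophenyl member, the 3-cyanophenyl member, the 3-fluorophenyl member and the 2-chlorophenyl member stays open: the calculation does not settle it: in rising order of the barrier in electronic energy above the minimum at the reactant end of the path at ωB97M-V/def2-TZVP//B3LYP-D3(BJ)/def2-SVP in the gas phase: the 3-fluorophenyl member, 50.0 kcal/mol, and the 4-cyanophenyl member, 50.0 kcal/mol, and the 3-cyanophenyl member, 50.1 kcal/mol, and the 2-chlorophenyl member, 50.4 kcal/mol, and the pentafluorophenyl member, 50.6 kcal/mol, about the same. The computed barriers of the five members span a range of 0.6 kcal/mol between the lowest and the highest value of the barrier in electronic energy above the minimum at the reactant end of the path at ωB97M-V/def2-TZVP//B3LYP-D3(BJ)/def2-SVP in the gas phase in the series.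

What other quantity changes from member to member? The reaction energy comes next. In rising order of the reaction energy in electronic energy between the minima at the two ends of the path at ωB97M-V/def2-TZVP//B3LYP-D3(BJ)/def2-SVP in the gas phase: the 3-fluorophenyl member, 0.6 kcal/mol, and the 4-cyanophenyl member, 0.7 kcal/mol, and the 3-cyanophenyl member, 0.9 kcal/mol, and the 2-chlorophenyl member, 1.5 kcal/mol, and the pentafluorophenyl member, 1.5 kcal/mol, about the same.

The following question concerns the progress of the bonds at the saddle point, and for that measure the bond orders are of Wiberg's kind, in the IAO basis, at B3LYP-D3(BJ)/def2-SVP. The transition state is central in all five members. The computed geometry has lengths of 1.03 Å for H8-H5 and 1.50 Å for H8-C8 and 1.51 Å for C5-H5 at the transition state of the 4-cyanophenyl member. H8-H5 has covered 43% of the way to its product bond order, H8-C8 has covered 50% of the way to its product bond order, and C5-H5 has covered 51% of the way to its product bond order. At the transition state of the 4-cyanophenyl member, C5-H5 and H8-C8 are about equally far along. For the member with the meta fluorine, H8-H5 has covered 42% of the way to its product bond order at the transition state of the 3-fluorophenyl member. The two members with ortho halogen show lengths of 1.03 Å for H8-H5 and 1.50 Å for H8-C8 and 1.51 Å for C5-H5 at the transition state of the pentafluorophenyl member and lengths of 1.03 Å for H8-H5 and 1.50 Å for H8-C8 and 1.51 Å for C5-H5 at the transition state of the 2-chlorophenyl member. In the member with the meta cyano group, H8-C8 at the transition state of the 3-cyanophenyl member, 1.50 Å, and C5-H5, 1.51 Å, are about the same.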